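`[CH2:8]=[O+:6][O-:5].CC(C)C[CH:1]=[CH2:2]>>CC(C)C[CH:1]1[CH2:8][O:6][O:5][CH2:2]1`

`[CH2:8]=[O+:6][O-:5].c1csc([CH:1]=[CH2:2])c1>>c1csc([CH:1]2[CH2:8][O:6][O:5][CH2:2]2)c1`

One class holds both reactions shown: taken from left to right as drawn, either one is a 1,3-dipolar cycloaddition of a carbonyl oxide to an alkene.

The two drawings differ in one group: where the isobutyl member has an isobutyl group, the 2-thienyl member has a 2-thienyl group. The left-hand side of each reaction holds two separate molecules. One is the carbonyl oxide, which both members share, a chain of C8, O6 and O5 with a double bond between C8 and O6, a positive formal charge on O6 and a negative one on O5. The other is an alkene with a double bond between C1 and C2, where C2 is a methylene end. The right-hand side of each reaction holds one uncharged molecule with a five-membered ring. The ring atoms are, in order, C1, C8, O6, O5 and C2. In both members C8-C1 forms and O5-C2 forms. C8-O6 drops to a single bond, C1-C2 drops to a single bond, and the two formal charges are gone. The changed group stands directly on C1 on both sides, so it sits on an atom whose bonds change. Its link to C1 is a methylene carbon in the isobutyl member and a ring carbon next to sulfur in the 2-thienyl member.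

Which member has the lower, that is the more negative, reaction energy is said only for differences above 1.0 kcal/mol; only the medium changes; the reaction energies stay electronic and at B3LYP-D3(BJ)/def2-SVP; reactants and products keep their gas-phase structures, and the solvent model is applied to these in a single-point calculation; right-hand side less left-hand side, taken between the separate, relaxed molecules of the two sides: that is either member's reaction energy.

In the gas phase, -66.5 kcal/mol is computed as the reaction energy of the isobutyl member, -63.0 kcal/mol as that of the 2-thienyl member; the two differ by 3.5 kcal/mol, with the isobutyl member the lower.

The isobutyl member's reaction energy in a conductor-like polarizable continuum model of acetonitrile amounts to -62.7 kcal/mol, the 2-thienyl member's to -58.6 kcal/mol; the isobutyl member's reaction energy is the lower of the two, by 4.1 kcal/mol.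

The 2-thienyl member's reaction energy less the isobutyl member's equals the energy of an exchange on paper, in which the 2-thienyl member's reaction runs forwards and the isobutyl member's backwards.

As the medium changes, the isobutyl member's reaction energy shifts by +3.8 kcal/mol, the 2-thienyl member's by +4.4 kcal/mol; the difference was +3.5 kcal/mol and becomes +4.1 kcal/mol: a change of 0.6 kcal/mol.

In this class, where 196 pairs of 175 reactions are counted, the median sizes are 4.6 kcal/mol for the shift of a reaction energy and 0.6 kcal/mol for the change of a difference; in eight pairs out of ten the change stays at 1.1 kcal/mol or less; a lower member can be named in the gas phase in 136 pairs: in the conductor-like model of acetonitrile the same member is lower in 127, the other in none, and the call is too close in 9; this pair is part of that count.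

In the case of one more pair from this class, take the difference in the conductor-like model of acetonitrile to be its value in the gas phase: within 1.1 kcal/mol of that value eight times out of ten; the ranking is kept in 127 of 136 ranked pairs; for a single reaction energy the median shift is 4.6 kcal/mol, two times the difference's 0.6 kcal/mol or more; the 1.1 kcal/mol reflects how the differences scatter, not how accurate the continuum model is.

Held against that rule, this pair's difference changes by 0.6 kcal/mol, within the rule's 1.1 kcal/mol; and the isobutyl member keeps the lower reaction energy from the gas phase to the conductor-like model of acetonitrile.

How often such an estimate holds was counted on some computed cases of the class; for further cases it may hold less often.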